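`[CH2:3]=[S+:2][O-:9].C[C:6]#[C:7]c1ccccn1`

Five atoms make up the ring in which the bonds change: C3, S2, O9, C6 and C7. The reaction as drawn is `[CH2:3]=[S+:2][O-:9].C[C:6]#[C:7]c1ccccn1>>C[C:6]1=[C:7](c2ccccn2)[CH2:3][S:2][O:9]1`. The step drawn here, read from left to right, is a 1,3-dipolar cycloaddition of a sulfine (a thiocarbonyl oxide) to an alkyne.

On the left stand the sulfine `[CH2:3]=[S+:2][O-:9]` and the alkyne `C[C:6]#[C:7]c1ccccn1`. In the sulfine, C3 is a methylene end, joined by a double bond to S2, and S2 carries the formal positive charge while O9 carries the formal negative one. In the alkyne, C6 bears the methyl group and C7 bears the pyridine ring, attached through the ring carbon next to the nitrogen. The right side is `C[C:6]1=[C:7](c2ccccn2)[CH2:3][S:2][O:9]1`, with no formal charges left. Going round its ring from C3 one meets S2, O9, C6 and C7, and then C3 again. Two bonds form, C3-C7 and O9-C6, so the methylene end of the sulfine lands on the carbon with the pyridine ring and the oxygen lands on the carbon with the methyl group. Each alkyne carbon gets one new neighbour: C7 takes C3 and C6 takes O9. S2 keeps the same two neighbours, C3 and O9, on both sides. C3-S2 drops to a single bond. C7-C6 is drawn triple on the left and double on the right, and both its carbons keep their substituents. The pyridine ring stays out of the drawn changes: every bond in it is drawn alike on both sides.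

For the numbers along the path, unless something else is named, an energy here is an electronic energy at B3LYP-D3(BJ)/def2-SVP in the gas phase, and a barrier is counted from the complex of the two partners. For the bonds, bond orders are Wiberg bond orders in the IAO basis.

How long are C3-C7 and O9-C6 on the way up? 25% into the stretch of the path in which the bonds change, the electronic energy at B3LYP-D3(BJ)/def2-SVP in the gas phase stands at 18.3 kcal/mol above the complex of the two partners; C3-C7 is 2.33 Å long (bond order 0.21), O9-C6 is 2.37 Å long (0.15). Where does the transition state lie? The transition state lies at 36% of the stretch of the path in which the bonds change. How far have the bond changes come there? Judged by how far the bond changes have come, the transition state is early. How high does the path go? The climb comes out as a barrier of 19.7 kcal/mol in electronic energy above the complex of the two partners at B3LYP-D3(BJ)/def2-SVP in the gas phase. Beside it stands a barrier of 26.1 kcal/mol in electronic energy above the complex of the two partners at ωB97M-V/def2-TZVP//B3LYP-D3(BJ)/def2-SVP in the gas phase. Along the path the bonds change in one stage.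

What do C3-C7 and O9-C6 look like on the other side of the transition state? 97% into the stretch of the path in which the bonds change, the electronic energy at B3LYP-D3(BJ)/def2-SVP in the gas phase stands at 36.9 kcal/mol below the complex of the two partners; C3-C7 is 1.56 Å long (bond order 0.98), O9-C6 is 1.49 Å long (0.98). At 97% of that stretch the path is not yet at its end: the energy there lies 20.3 kcal/mol above the minimum at the product end of the path. The step has a reaction energy in electronic energy between the minima at the two ends of the path at B3LYP-D3(BJ)/def2-SVP in the gas phase that comes to -57.2 kcal/mol. Oxidised sulfur needs a larger basis than def2-SVP. This step's reaction energy is better taken from ωB97M-V/def2-TZVP, which on the same geometries gives -48.1 kcal/mol.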